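`Br[C:8]#[N+:2][O-:1].COC(=O)[C:3]#[C:7]C(F)(F)F`

C8-C3 and O1-C7: keep those two labels in front of you as you read `Br[C:8]#[N+:2][O-:1].COC(=O)[C:3]#[C:7]C(F)(F)F>>COC(=O)[c:3]1[c:8](Br)[n:2][o:1][c:7]1C(F)(F)F`. As drawn, from left to right, this step is a 1,3-dipolar cycloaddition of a nitrile oxide to an alkyne.

What do you have on the left? The first molecule, `[O-:1][N+:2]#[C:8]Br`, is a chain of four atoms: a bromine on C8, C8 triple-bonded to N2, and N2 bonded to O1, with the formal positive charge on N2 and the formal negative charge on O1. The second, `COC(=O)[C:3]#[C:7]C(F)(F)F`, is an alkyne whose triple bond C3-C7 carries a methyl ester group on C3 and a trifluoromethyl group on C7.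

What must you make? Two new bonds: C8-C3 joins the bromine-bearing carbon to the ester-bearing alkyne carbon, and O1-C7 joins the oxygen to the alkyne carbon with the trifluoromethyl group. And what breaks? As drawn, no pair of bonded atoms comes apart: C8-N2 and C3-C7, triple bonds on the left, are ring bonds on the right.

Now look at the right side, `COC(=O)[c:3]1[c:8](Br)[n:2][o:1][c:7]1C(F)(F)F`. You have one molecule there, with a five-membered ring of O1, N2, C8, C3 and C7. Where are the formal charges? The drawing of this product has none.

Only the level of the energy changes: the geometries are those of B3LYP-D3(BJ)/def2-SVP; each reaction energy is taken between the separate, relaxed molecules of the two sides; all energies are electronic energies in the gas phase. The reaction energy of this step is -89.8 kcal/mol at M06-2X/def2-TZVP, -94.5 kcal/mol at ωB97M-V/def2-TZVP; that is a shift of -4.7 kcal/mol. For this class (231 counted steps), the median shift is -4.8 kcal/mol, with eight of ten between -5.4 kcal/mol and -3.9 kcal/mol; this step is among those counted and lies inside that span. On a further step of the class, take 4.8 kcal/mol off its reaction energy at M06-2X/def2-TZVP to estimate the one at ωB97M-V/def2-TZVP; the margin is 0.9 kcal/mol, that span's farthest reach from its median; such a margin covers the move from one level to the other and says nothing of the error left at the second. Worked on this step, -89.8 kcal/mol less 4.8 kcal/mol makes -94.6 kcal/mol, where ωB97M-V/def2-TZVP gives -94.5 kcal/mol; 0.1 kcal/mol apart, inside the margin.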